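`C[C:5](C)=[N+:4]=[N-:7].CCC/[CH:2]=[CH:6]/C`

Two methyl groups sit on C5, the carbon end of the diazo unit, and C5 carries no hydrogen in the reaction as drawn: `C[C:5](C)=[N+:4]=[N-:7].CCC/[CH:2]=[CH:6]/C>>CCC[C@H:2]1[N:7]=[N:4][C:5](C)(C)[C@@H:6]1C`. Next door to C5 stands N4, with the formal plus charge, and beyond it N7, with the formal minus charge. On the alkene, C6 carries a methyl group and C2 a propyl chain, and each of these carbons keeps one hydrogen. The step drawn here, read from left to right, is a 1,3-dipolar cycloaddition of a diazo compound to an alkene. Partner A is `C[C:5](C)=[N+:4]=[N-:7]`, which bears N4, C5 and N7, and partner B is `C/[CH:6]=[CH:2]/CCC`, which bears C2 and C6.

The new bonds are C5-C6 and N7-C2, and they close a five-membered ring of C5, N4, N7, C2 and C6. C5-N4 drops to a single bond and so does C6-C2. In the product, C5 holds both methyl groups, and N4 and N7 are joined by a double bond.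

The forecaster reasoned that the two methyl groups would push electron density into the diazo unit and make C5 the nucleophilic end. It reasoned that an alkene with only alkyl groups would not be activated toward such an end, and that the orbital gap would be relatively wide. The forecaster thought that C5-C6 would join two substituted carbons and would carry some cost for that. The forecaster judged that each of these points would add to the barrier. The forecaster expected the nucleophilic carbon end to engage the alkene first, so C5-C6 should be further along than N7-C2 at the transition state. Measured against its final length, C5-C6 would then be the shorter of the two distances.

What does the transition state look like? The saddle point has a single imaginary frequency of 437i cm-1 and lengths of 2.30 Å for C5-C6 and 2.25 Å for N7-C2 at the transition state. For C5-C6, the forecast of 2.28 Å for C5-C6 came out 0.02 Å too short, which counts as a hit. The forecast of 2.45 Å for N7-C2 came out 0.20 Å too long. For scale, the path ends with C5-C6 at 1.55 Å at the product end of the path and N7-C2 at 1.49 Å.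

A yardstick for bond change comes next: the charges are IAO charges and the bond orders are of Wiberg's kind, in the IAO basis, at B3LYP-D3(BJ)/def2-SVP. C5-C6 has covered 34% of the way to its product bond order at the transition state, and N7-C2 has covered 31% of the way to its product bond order. The blind forecast that C5-C6 would be further along than N7-C2 at the transition state does not hold: at the transition state, C5-C6 and N7-C2 are about equally far along. The old bonds stand at this point with a bond order of 1.25 for C5-N4 at the transition state, a bond order of 1.56 for C6-C2 and a bond order of 2.25 for N4-N7. The transition state is early, and the path has a single stage.

Which partner hands charge to which? Partner A has given up 0.07 e of charge at the transition state, and partner B has taken up 0.07 e of charge at the transition state.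

Now the cost of the step. The level is ωB97M-V/def2-TZVP//B3LYP-D3(BJ)/def2-SVP in the gas phase, the energies are given in free energy (low modes after Grimme, 1 M) and a barrier is counted from the complex of the two partners, unless something else is named. The calculation arrives at a 21.7 kcal/mol barrier at ωB97M-V/def2-TZVP//B3LYP-D3(BJ)/def2-SVP in the gas phase, in free energy (low modes after Grimme, 1 M), above the complex of the two partners. The blind forecast of 26.0 kcal/mol for the barrier in free energy (low modes after Grimme, 1 M) above the complex of the two partners at ωB97M-V/def2-TZVP//B3LYP-D3(BJ)/def2-SVP in the gas phase came out 4.3 kcal/mol too high.

Anyone planning a run will ask next what a solvent does to the climb. Going from the gas phase to the SMD (solvation model based on density) continuum model of acetonitrile at B3LYP-D3(BJ)/def2-SVP, in electronic energy, moves the barrier, counted from the separated molecules, by 0.6 kcal/mol: the two values count as about the same. The step ends with a reaction energy of -31.3 kcal/mol at ωB97M-V/def2-TZVP//B3LYP-D3(BJ)/def2-SVP in the gas phase, in free energy (low modes after Grimme, 1 M), between the minima at the two ends of the path.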